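`[CH:2]#[N+:4][S-:1].C[C:8](C)=[CH:3]c1ccoc1`

The bonds to be made are C2-C8 and S1-C3, and no bond has to be broken outright, in `[CH:2]#[N+:4][S-:1].C[C:8](C)=[CH:3]c1ccoc1>>C[C:8]1(C)[CH:2]=[N:4][S:1][C@H:3]1c1ccoc1`. The step drawn here, read from left to right, is a 1,3-dipolar cycloaddition of a nitrile sulfide to an alkene.

What does each molecule on the left bring? The nitrile sulfide is an open chain of three heavy atoms. C2 bears one hydrogen and is triple-bonded to N4; N4 carries a formal positive charge and is singly bonded to S1, which carries a formal negative charge. The alkene has its double bond between C8 and C3.

What sits at the reacting carbons of the alkene? C8 bears two methyl groups. C3 bears one hydrogen and a furan ring, joined through a ring carbon that does not touch the oxygen.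

What stands on the right? There is one molecule, a five-membered ring with no formal charges. Read round the ring, C8 is bonded to C2, C2 to N4, N4 to S1, S1 to C3, and C3 to C8.

Which multiple bonds change? C2-N4, a triple bond on the left, is a double bond in the ring, and C8-C3 drops to a single bond. C3 is drawn as a stereocentre, with one configuration given.

The geometries come from B3LYP-D3(BJ)/def2-SVP and stay the same at both levels; all energies are electronic energies in the gas phase; reaction energies are differences between the separate, relaxed molecules of the two sides. This step's reaction energy reads -32.8 kcal/mol at B3LYP/def2-SVP and -42.5 kcal/mol at B3LYP-D3(BJ)/def2-SVP: the reaction energy shifts by -9.7 kcal/mol. Among the 792 steps counted for this class, the same change of level shifts the reaction energy by -10.1 kcal/mol in the median, by -11.9 kcal/mol to -8.1 kcal/mol in eight of ten; this step is among those counted and lies inside that span. As to a further step of the class, the class's rule gives its reaction energy at B3LYP-D3(BJ)/def2-SVP as the one at B3LYP/def2-SVP less 10.1 kcal/mol; the margin is 2.0 kcal/mol (how far the span above reaches from its median); that margin is on the change of level alone. This step by the rule: -32.8 kcal/mol less 10.1 kcal/mol comes to -42.9 kcal/mol, where B3LYP-D3(BJ)/def2-SVP gives -42.5 kcal/mol; the difference, 0.4 kcal/mol, is inside the margin. On the same geometries the more reliable ωB97M-V/def2-TZVP gives this step a reaction energy of -51.0 kcal/mol.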